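I start where the forecaster started. It saw the structures and the bonds that change. It saw the level and the medium. It saw no number of the calculation, and I will use none until the drawing has been read.

Here is the drawing: `C[C:10]1=[CH:4][CH:8]=[C:1](c2ccncc2)[CH2:3][S:7](=O)(=O)[CH2:9]1>>C[C:10](/[CH:4]=[CH:8]\[C:1](c1ccncc1)=[CH2:3])=[CH2:9].O=[S:7]=O`.

I read the left side. The ring has seven atoms: S7, C3, C1, C8, C4, C10 and C9. S7 carries two oxygens. It is bonded to the methylene carbons C3 and C9. C3 and C9 each carry two hydrogens. C1 carries a pyridyl group, and C10 carries a methyl group. The ring holds two double bonds, C1-C8 and C4-C10.

Now the right side. Sulfur has left with its two oxygens. C3 and C9 are the ends of an open chain. C1 still carries the pyridyl group, and C10 still carries the methyl group. The middle double bond of the chain is C8-C4.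

As drawn, from left to right, this step is a cheletropic loss of sulfur dioxide from a 2,7-dihydrothiepine 1,1-dioxide to a hexa-1,3,5-triene whose middle double bond is cis along the chain.

I commit to the bond changes. C3-S7 and C9-S7 break. C3-C1 rises to a double bond. C8-C4 rises to a double bond. C10-C9 rises to a double bond. C1-C8 drops to a single bond. C4-C10 drops to a single bond. That is all the drawing tells me. How far each bond has gone at the saddle point, and how high the climb is, the drawing leaves open.

So I turn to the forecaster's reasoning. The forecaster reasoned that the pyridyl group would conjugate with the developing C3-C1 double bond. It reasoned that this group would stabilise electron density building at C3 as C3-S7 loosened, which is probably mistaken apart from an inductive effect: the group sits on C1, the middle carbon of the allyl unit, and cannot take up that density by resonance. The methyl group on C10 was thought to do less for the C9 end. The forecaster expected C3-S7 to stretch beyond C9-S7 at the transition state. The forecaster pictured a central transition state. The forecaster reasoned that the diene already in place should ease the departure from the ring, and that the pyridyl group should ease it further. The forecaster inferred a barrier from these points.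

I leave the forecast there and open the calculation. I start from rest. The reactant has C3-S7 at 1.84 Å at the reactant end of the path and C9-S7 at 1.84 Å.

Now the saddle point. The optimised structure has C3-S7 at 2.20 Å at the transition state. The forecast of 2.45 Å for C3-S7 was 0.25 Å too long. The other carbon-sulfur bond comes in with C9-S7 at 2.54 Å. The forecast of 2.30 Å for C9-S7 was 0.24 Å too short. C9-S7 at the transition state, 2.54 Å, is longer than C3-S7, 2.20 Å.

How far have these bonds come? The bond orders are of Wiberg's kind, in the IAO basis and the charges are IAO charges, at B3LYP-D3(BJ)/def2-SVP. The saddle point has C3-S7 with a bond order of 0.37 at the transition state and C9-S7 with a bond order of 0.18. C3-S7 has covered 53% of the way to its product bond order. C9-S7 has covered 76% of the way to its product bond order. On average the two breaking bonds stand at 64% of their change in bond order. The blind forecast that the transition state would be central does not hold: the saddle point is late.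

Now I ask for the shape of the path. The path has a single stage. At the transition state, C9-S7 is further along than C3-S7.

I turn to the chain, where the double bonds shift. The bonds that the triene draws as double show C3-C1 with a bond order of 1.38 at the transition state, C8-C4 with a bond order of 1.56 and C10-C9 with a bond order of 1.57. The bonds that the ring draws as double show C1-C8 with a bond order of 1.29 and C4-C10 with a bond order of 1.25.

Sulfur is next. S7 carries 1.91 e on S7 at the reactant end of the path and then 1.47 e on S7 at the transition state.

I need energies now. Unless something else is named, an energy here is a free energy (low modes after Grimme, 1 M) at ωB97X-D/def2-SVP on geometries from B3LYP-D3(BJ)/def2-SVP in the gas phase, and a barrier is counted from the reactant at its lowest located minimum. For the whole step, the calculation gives a reaction energy of 8.3 kcal/mol in free energy (low modes after Grimme, 1 M) between the separate, relaxed molecules of the two sides at ωB97X-D/def2-SVP//B3LYP-D3(BJ)/def2-SVP in the gas phase.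

What does a continuum around the molecules do to the climb? Going from the gas phase to the SMD (solvation model based on density) continuum model of acetonitrile at B3LYP-D3(BJ)/def2-SVP, in electronic energy, moves the barrier, counted from the reactant at its lowest located minimum, by 0.5 kcal/mol, which counts as about the same. Going from the gas phase to the SMD (solvation model based on density) continuum model of toluene at B3LYP-D3(BJ)/def2-SVP, in electronic energy, moves the barrier, counted from the reactant at its lowest located minimum, by 0.3 kcal/mol, which counts as about the same.

Now the climb itself, which I have kept for the end. Keeping the structures of the saddle point and of the minima on both sides as B3LYP-D3(BJ)/def2-SVP gave them, the barrier in free energy (low modes after Grimme, 1 M) above the reactant at its lowest located minimum in the gas phase is 19.4 kcal/mol at B3LYP-D3(BJ)/def2-SVP, 21.2 kcal/mol at B3LYP-D3(BJ)/6-31G(d), 23.7 kcal/mol at B3LYP-D3(BJ)/def2-TZVP, 29.4 kcal/mol at M06-2X/6-311+G(d,p) and 29.7 kcal/mol at ωB97X-D/def2-SVP. The blind forecast of 27.0 kcal/mol for the barrier in free energy (low modes after Grimme, 1 M) above the reactant at its lowest located minimum at ωB97X-D/def2-SVP//B3LYP-D3(BJ)/def2-SVP in the gas phase was 2.7 kcal/mol too low.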